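`[Au+:4]<-1(<-[C:6](CN[C:2](c2c3cc(ccc3n(CCCc3ccccc3)c2)[N+](=O)[O-])=[O:3])#[CH:1]1)<-[P:5](C(C)(C)C)(C(C)(C)C)c1c(-c2ccccc2)cccc1`

Next to the metal Au4 sit two groups: a ligand held through P5, and the alkyne C1-C6, held side-on. The step, from the cationic gold alkyne complex to a vinyl gold product, is drawn here: `[Au+:4]<-1(<-[C:6](CN[C:2](c2c3cc(ccc3n(CCCc3ccccc3)c2)[N+](=O)[O-])=[O:3])#[CH:1]1)<-[P:5](C(C)(C)C)(C(C)(C)C)c1c(-c2ccccc2)cccc1>>[Au:4](<-[P:5](c1c(-c2ccccc2)cccc1)(C(C)(C)C)C(C)(C)C)/[CH:1]=[C:6]1\C[NH+]=[C:2]([O:3]1)c1cn(c2c1cc([N+](=O)[O-])cc2)CCCc1ccccc1`

The step is the attack of an amide oxygen on an alkyne bound to gold. At the start Au4 bears a biphenylyl di-tert-butylphosphine. A neural network potential named OrbMol v2 supplied both geometries and energies. In the drawing C6-O3 forms, and Au4-C6 breaks.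

The alkyne end C1 carries one hydrogen, and C6 carries a methylene group joined to the amide nitrogen. That nitrogen is bonded to the amide carbon C2, which bears O3 and an indole ring. The indole has a nitro group on its benzene ring, and its nitrogen holds a propyl chain ending in a phenyl group. In the product drawing, C6, O3, C2, the nitrogen and the methylene carbon make up one ring, while Au4 sits on C1 alone. The plus sign stands on Au4 in the starting drawing and on the ring nitrogen in the product drawing. The complex is a singly charged cation, taken without a counterion.

How far has O3 travelled towards C6 at the top, and has the gold already begun to leave C6? C6-O3 runs from 1.92 Å at the top to 1.46 Å at the finish. Au4-C6 comes to 2.73 Å at the top, against 2.32 Å at the outset and 3.01 Å at the finish.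

Does the gold tighten its hold on C1 meanwhile? Au4-C1 runs from 2.23 Å at the outset to 2.12 Å at the top and to 2.06 Å at the finish.

What happens to the alkyne and to the amide group? C1-C6 measures 1.26 Å at the top, against 1.22 Å at the outset and 1.31 Å at the finish. O3-C2 runs from 1.22 Å through 1.26 Å at the top to 1.30 Å.

Does the line through the gold straighten? The angle P5-Au4-C1 runs from 169° at the top to 176° at the finish.

How high is the pass, and where does the path end? OrbMol v2 approximates ωB97M-V/def2-TZVPD; a small network taught at that level on similar steps corrected its electronic energies. The ring nitrogen keeps its hydrogen throughout. Barriers count from the starting form, in gas-phase electronic energy.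

The path crosses a saddle point 12.0 kcal/mol above the start. The path was traced from a single initial conformer. Counted from the start, the final form is 5.8 kcal/mol lower. The product then faces a barrier of 17.8 kcal/mol for the way back. Just this step of the cycle was calculated.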